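`Brc1ccc[n:1]c1.C[C:2](=[O:8])[O:3][OH:4]`

N1 in this case is a ring nitrogen of a pyridine and carries no substituent of its own; the bromine sits on a ring carbon, with a single ring carbon between it and N1. On the peracid, O4 carries H4 and is joined to O3, which is joined in turn to C2. C2 bears a methyl group and the carbonyl oxygen O8. The reaction as drawn is `Brc1ccc[n:1]c1.C[C:2](=[O:8])[O:3][OH:4]>>Brc1ccc[n+:1]([O-:4])c1.C[C:2]([OH:8])=[O:3]`. The step drawn here, read from left to right, is an oxidation of a pyridine at nitrogen to its N-oxide by a peracid. N1-O4 forms, H4-O8 forms, O4-H4 breaks and O4-O3 breaks. O4 thus passes from O3 to N1, and H4 passes from O4 to O8.

The forecaster reasoned that the weak peroxide link and the carbonyl group beside O3 should keep the barrier moderate. It expected the bromine to raise the barrier somewhat by drawing electron density from N1. The forecaster argued that N1-O4 and O4-O3 shared one orbital interaction, so the two should change in step. The proton was thought to lag: H4 would stay on O4 at the transition state and hop to O8 only after the cleavage of O4-O3. A single transition state would then carry two discernible stages, heavy-atom reorganisation followed by a proton relay. The transition state should sit near the middle of the heavy-atom coordinate.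

In what follows, energies are given in electronic energy at B3LYP-D3(BJ)/def2-SVP in the gas phase and a barrier is counted from the complex of the two partners, unless something else is named. Throughout, by bond order is meant the Wiberg bond order in the IAO basis, by charge the IAO charge.

Take N1 and its distance to O4. The point at 6% of the stretch of the path in which the bonds change has an electronic energy at B3LYP-D3(BJ)/def2-SVP in the gas phase of 18.0 kcal/mol above the complex of the two partners, with 2.13 Å for N1-O4 (bond order 0.12), 1.72 Å for H4-O8 (0.10), 0.99 Å for O4-H4 (0.74), 1.54 Å for O4-O3 (0.84).

Where does the transition state lie? 48% of the stretch of the path in which the bonds change lies before the transition state. The blind forecast that the transition state would be central does not hold: the four forming and breaking bonds have made 32% of their change in bond order at the transition state, on average: by that measure (under 40% early, over 60% late) it is early; where it lies on the way, in per cent of the stretch, is another measure.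

How high is the barrier at that point? The calculation has a barrier that comes to 32.5 kcal/mol in electronic energy above the complex of the two partners at ωB97M-V/def2-TZVP//B3LYP-D3(BJ)/def2-SVP in the gas phase. Beside it stands a barrier that comes to 27.1 kcal/mol in electronic energy above the complex of the two partners at B3LYP-D3(BJ)/def2-SVP in the gas phase. The blind forecast of 19.0 kcal/mol for the barrier in electronic energy above the complex of the two partners at B3LYP-D3(BJ)/def2-SVP in the gas phase lies 8.1 kcal/mol under the calculated value.

Do the bonds change together or one after the other? Along the path O4-H4 lags behind O4-O3, and along the path N1-O4 changes before O4-H4. On the pair N1-O4 and O4-O3, the blind forecast that the two bonds would change together along the path is left without a verdict here. Now the shape of the path. The forecast that the path would run in two stages does not hold: along the path the bonds change in one stage.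

Attention moves to H4 and its place between O4 and O8. The point at 100% of the stretch of the path in which the bonds change has an electronic energy at B3LYP-D3(BJ)/def2-SVP in the gas phase of 4.8 kcal/mol below the complex of the two partners, with 1.37 Å for N1-O4 (bond order 1.15), 1.02 Å for H4-O8 (0.67), 1.52 Å for O4-H4 (0.19), 2.29 Å for O4-O3 (0.02). From the point at 100% of that stretch the energy has 23.3 kcal/mol yet to fall to the minimum at the product end of the path. The step has a -28.1 kcal/mol reaction energy in electronic energy between the minima at the two ends of the path at B3LYP-D3(BJ)/def2-SVP in the gas phase.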